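Given the step `CC(C)(C)O[C:9]1=[CH:2][C@H:4]([SiH3:1])[CH:8]=[CH:7]1>>CC(C)(C)O[C:9]1=[CH:7][C@@H:8]([SiH3:1])[CH:4]=[CH:2]1`, in which Si1-C8 has to be made and Si1-C4 broken, how high is the barrier, how does it stand among steps of its kind, and what is to be allowed for on a next one?

The step drawn here, read from left to right, is a [1,5]-sigmatropic shift of a silyl group around a cyclopentadiene ring.

The reactant is a five-membered carbon ring whose atoms run C9, C2, C4, C8, C7, with C7 bonded back to C9. C9 carries a tert-butoxy group through its oxygen atom and bears no hydrogen. C2, C7 and C8 each bear one hydrogen. C4 is the one saturated ring carbon and a stereocentre: it bears the silyl group, whose silicon atom is Si1, and one hydrogen. As drawn, the ring has two double bonds, C9-C2 and C8-C7, linked through the single bond C7-C9. C4 and C8 are directly bonded ring neighbours, and C9 stands two bonds from each of them.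

Si1-C4 breaks and Si1-C8 forms in the same step, which carries the silyl group from C4 to its neighbour C8. The ring bond between C4 and C8 stays single. In the same step, C4-C2 rises to a double bond and C7-C9 rises to a double bond, while C8-C7 drops to a single bond and C9-C2 drops to a single bond. In the product, C8 is the saturated ring carbon and stereocentre, bearing the silyl group and one hydrogen, and C4 bears one hydrogen as a member of the new double bond C4-C2.

Counted from the reactant at its lowest located minimum: electronic energies, gas phase, geometries from B3LYP-D3(BJ)/def2-SVP throughout.

This step's barrier is 16.9 kcal/mol at B3LYP/def2-SVP and 16.5 kcal/mol at B3LYP-D3(BJ)/def2-SVP: it moves by -0.4 kcal/mol.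

Eight of ten of the 212 steps of its class computed alike show a move between -1.1 kcal/mol and +0.4 kcal/mol, with a median of -0.4 kcal/mol: this step lies inside that span.

Between B3LYP/def2-SVP and B3LYP-D3(BJ)/def2-SVP the class's median move is small, -0.4 kcal/mol: on a next step of this class computed alike it is the allowance that counts: 0.8 kcal/mol around the barrier at B3LYP/def2-SVP with the median added, as in eight of ten or more of these steps.

Held against this step: the sum, 16.5 kcal/mol, lies 0.0 kcal/mol from the barrier at B3LYP-D3(BJ)/def2-SVP, 16.5 kcal/mol: inside the allowance.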